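As drawn, the ylide `C/[N+:3]([CH2-:6])=[CH:9]/C#N` carries a methyl group on N3, an unsubstituted methylene end at C6 and a cyano group on C9. The alkene `C[Se][CH:7]=[CH2:2]` bears a methylselanyl group on C7, while C2 is a plain methylene end. The product `C[Se][C@@H:7]1[CH2:6][N:3](C)[C@@H:9](C#N)[CH2:2]1` is a saturated ring of five atoms. To reach it, the bonds C9-C2 and C6-C7 form, and C2-C7 and N3-C9 drop to single bonds. The transition state located for this pairing is the endo one.

From the structures alone, the forecaster reasoned that the ylide is a very reactive partner and that the cyano group would stabilise it somewhat. It reasoned that cycloadditions of this type should have low barriers. For the reaction energy, the forecaster argued that trading one pi bond and the delocalised system of the ylide for two carbon-carbon sigma bonds should release a great deal of energy. It thought that the loss of the cyano conjugation would trim this gain.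

A convention is needed at this point: barriers are counted from the separated molecules; unless something else is named they are given in electronic energy, in the gas phase, at ωB97M-V/def2-TZVP//B3LYP-D3(BJ)/def2-SVP. The saddle point then shows a barrier in electronic energy above the separated molecules at ωB97M-V/def2-TZVP//B3LYP-D3(BJ)/def2-SVP in the gas phase that comes to 1.2 kcal/mol. On the height of this saddle point, the blind forecast of 13.0 kcal/mol for the barrier in electronic energy above the separated molecules at ωB97M-V/def2-TZVP//B3LYP-D3(BJ)/def2-SVP in the gas phase came out 11.8 kcal/mol too high. The ring closure comes with a reaction energy of -63.2 kcal/mol in electronic energy between the separate, relaxed molecules of the two sides at ωB97M-V/def2-TZVP//B3LYP-D3(BJ)/def2-SVP in the gas phase. The blind forecast of -48.0 kcal/mol for the reaction energy in electronic energy between the separate, relaxed molecules of the two sides at ωB97M-V/def2-TZVP//B3LYP-D3(BJ)/def2-SVP in the gas phase came out 15.2 kcal/mol too high.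

The same saddle point can be quoted in other kinds of energy. Adding the vibrational ground state leads to a barrier in electronic energy with zero-point energy above the separated molecules at ωB97M-V/def2-TZVP//B3LYP-D3(BJ)/def2-SVP in the gas phase that comes to 2.8 kcal/mol. Next comes a barrier in enthalpy above the separated molecules at ωB97M-V/def2-TZVP//B3LYP-D3(BJ)/def2-SVP in the gas phase that comes to 2.2 kcal/mol. The step beyond that yields a barrier in free energy (harmonic, 1 atm) above the separated molecules at ωB97M-V/def2-TZVP//B3LYP-D3(BJ)/def2-SVP in the gas phase that comes to 16.0 kcal/mol. In the treatment of low modes after Grimme, the entropy of each vibration is placed between that of a harmonic oscillator and that of a free rotor, the softer vibrations lying closer to the rotor, while zero-point energy and enthalpy remain harmonic. With it the calculation has a barrier in free energy (low modes after Grimme, 1 atm) above the separated molecules at ωB97M-V/def2-TZVP//B3LYP-D3(BJ)/def2-SVP in the gas phase that comes to 16.3 kcal/mol. Changing the standard state of the harmonic value produces a barrier in free energy (harmonic, 1 M) above the separated molecules at ωB97M-V/def2-TZVP//B3LYP-D3(BJ)/def2-SVP in the gas phase that comes to 14.1 kcal/mol, and with both changes one arrives at a barrier in free energy (low modes after Grimme, 1 M) above the separated molecules at ωB97M-V/def2-TZVP//B3LYP-D3(BJ)/def2-SVP in the gas phase that comes to 14.4 kcal/mol.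

The level of theory is the next variable, on unchanged geometries: the barrier in electronic energy above the separated molecules in the gas phase, always with the saddle point and the minima on both sides as optimised at B3LYP-D3(BJ)/def2-SVP, comes to -1.4 kcal/mol at B3LYP-D3(BJ)/def2-SVP, 6.4 kcal/mol at B3LYP/6-31G(d), -2.2 kcal/mol at M06-2X/6-31G(d), 1.9 kcal/mol at M06-2X/def2-TZVP and 1.2 kcal/mol at ωB97M-V/def2-TZVP. Against the level of the geometry itself, in electronic energy in the gas phase, the change from B3LYP-D3(BJ)/def2-SVP to B3LYP/6-31G(d)//B3LYP-D3(BJ)/def2-SVP raises the barrier, counted from the separated molecules, by 7.7 kcal/mol. Likewise, in electronic energy in the gas phase, the change from B3LYP-D3(BJ)/def2-SVP to M06-2X/6-31G(d)//B3LYP-D3(BJ)/def2-SVP moves the barrier, counted from the separated molecules, by 0.9 kcal/mol, which counts as about the same. With the triple-zeta basis, in electronic energy in the gas phase, the change from B3LYP-D3(BJ)/def2-SVP to M06-2X/def2-TZVP//B3LYP-D3(BJ)/def2-SVP raises the barrier, counted from the separated molecules, by 3.2 kcal/mol.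

The medium comes last. For toluene, going from the gas phase to a conductor-like polarizable continuum model of toluene at B3LYP-D3(BJ)/def2-SVP, in electronic energy, raises the barrier, counted from the separated molecules, by 2.0 kcal/mol, and going from the gas phase to the SMD (solvation model based on density) continuum model of toluene at B3LYP-D3(BJ)/def2-SVP, in electronic energy, raises the barrier, counted from the separated molecules, by 1.6 kcal/mol. For acetonitrile, going from the gas phase to a conductor-like polarizable continuum model of acetonitrile at B3LYP-D3(BJ)/def2-SVP, in electronic energy, raises the barrier, counted from the separated molecules, by 3.8 kcal/mol, and going from the gas phase to the SMD (solvation model based on density) continuum model of acetonitrile at B3LYP-D3(BJ)/def2-SVP, in electronic energy, raises the barrier, counted from the separated molecules, by 3.2 kcal/mol.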